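Student: How high is the barrier of this step, and is there one number for it?

Tutor: Look at the structures: `c1(c[n:2][n:4]c2c1c(N)[nH]n2)-c1ccccc1.c1c(ccc([CH2:5][Br:9])c1)F>>[CH2:5]([n+:4]1[n:2]cc(c2c1n[nH]c2N)-c1ccccc1)c1ccc(F)cc1.[Br-:9]`. In the substrate, N4 is a ring nitrogen bonded to N2 and to a ring-fusion carbon, and it carries no substituent. In the fluorobenzyl bromide, C5 is a methylene carbon bearing Br9 and the fluorophenyl ring. On the right, N4 carries C5 and a formal positive charge, and bromide stands alone with a negative charge. N4-C5 forms and C5-Br9 breaks. As drawn, the step is an SN2 attack on an alkyl halide by the ring nitrogen of a pyridine-type heteroarene.

Three things are open. How high is the saddle point of this step? Does the answer change with the kind of energy? Does it change with the zero of the count?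

In what follows, values are gas-phase electronic energy, measured from the isolated molecules, except where stated. Energies and structures were computed with OrbMol v2, which is a neural network potential. This step has a 21.1 kcal/mol barrier, in electronic energy, above the isolated molecules. The path was traced from one starting conformer.

Now leave the bare electronic energy and turn to free energy, with its low modes treated after Grimme. In that treatment each vibration's entropy lies between that of a harmonic oscillator and that of a free rotor, the softer vibrations lying closer to the rotor, while zero-point energy and enthalpy stay harmonic. With that treatment the step has a 35.5 kcal/mol barrier, in free energy (298 K, 1 atm, Grimme's treatment of low modes), above the separate molecules. The barrier measured from the separated molecules grows by 14.4 kcal/mol as free energy replaces electronic energy.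

And from where is the barrier counted? For two partners there are two zeros. Return to electronic energy and move the zero: the same saddle point has a 33.2 kcal/mol barrier, in electronic energy, above the complex of the two partners. From the two partners' complex the electronic barrier is 12.1 kcal/mol higher than from the isolated molecules. Last of the four comes a 33.3 kcal/mol barrier, in free energy, above the complex of both partners. The potential stands in for ωB97M-V with def2-TZVPD.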